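`C[C:6](=O)[C@@:5]1(C)[CH:2]=[CH:7][C:3](c2ccccn2)=[CH:9]1>>C[C:6](=O)[C@H:9]1[C:5](C)=[CH:2][CH:7]=[C:3]1c1ccccn1`

`C[C:6](=O)[C@:5]1(C)[CH:2]=[CH:7][C:3](C)=[CH:9]1>>C[C:6](=O)[CH:9]1[C:5](C)=[CH:2][CH:7]=[C:3]1C`

The two reactions shown share their class: either one, taken from left to right as drawn, is a [1,5]-sigmatropic shift of an acyl group around a cyclopentadiene ring.

The 2-pyridyl member and the methyl member share one frame: a five-membered carbon ring of C5, C2, C7, C3 and C9, an acetyl group whose carbonyl carbon is C6, and a methyl group on C5. On the left-hand side of each member, the ring carbon without a double bond is C5, which carries the acetyl group and the methyl group. On the right-hand side, that ring carbon is C9, which carries the acetyl group and a hydrogen, while C5 belongs to a ring double bond and keeps its methyl group. In both members the right-hand side has the new C6-C9 bond, and the C6-C5 bond is gone. Within the ring, C5-C2 and C3-C7 each rise to a double bond, and C9-C3 and C7-C2 each drop to a single bond. The one group that is changed stands on C3: a 2-pyridyl ring, joined through the carbon next to its nitrogen, in the 2-pyridyl member, and a methyl group in the methyl member. C3 is itself an atom whose ring bonds change. On the left-hand side, the acetyl-bearing C5 lies two ring bonds from C3. On the right-hand side, the acetyl-bearing C9 is bonded directly to C3.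

Lower means further towards the negative; at 1.0 kcal/mol or less apart, two reaction energies are too close to call; what is compared throughout is the reaction energy at B3LYP-D3(BJ)/def2-SVP in the gas phase; either member's reaction energy is a difference between the reactant and the product, each at its lowest located minimum: right-hand side less left-hand side; the structures of reactants and products were optimised once, at B3LYP-D3(BJ)/def2-SVP, and their harmonic frequencies come from that level too; the conditions behind a free energy are an ideal gas at 1 atm for each molecule, and 298.15 K.

The reaction energies in electronic energy are -6.7 kcal/mol (the 2-pyridyl member) and -3.0 kcal/mol (the methyl member), so that the 2-pyridyl member lies 3.7 kcal/mol lower.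

The 2-pyridyl member's reaction energy in free energy amounts to -6.5 kcal/mol, the methyl member's to -3.7 kcal/mol: a difference of 2.8 kcal/mol, and the 2-pyridyl member lies lower.

Subtracting the 2-pyridyl member's reaction energy from the methyl member's gives the energy of a formal exchange: the methyl member's reaction forwards, the 2-pyridyl member's backwards.

Between electronic energy and free energy the shifts in reaction energy are +0.2 kcal/mol for the 2-pyridyl member, -0.7 kcal/mol for the methyl member; the difference between the two changes by 0.9 kcal/mol, from +3.7 kcal/mol to +2.8 kcal/mol.

Within the class (126 counted pairs from 121 reactions), by size, reaction energies shift by 0.8 kcal/mol in the median and differences change by 0.4 kcal/mol; eight in ten differences change by no more than 1.1 kcal/mol; 60 pairs can be ranked in electronic energy, and in free energy the ranking is unchanged in 49, reversed in none and lost, as too close, in 11; this pair was itself counted.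

For one more pair from the class, estimate the difference in free energy by the one in electronic energy; eight times out of ten the two lie within 1.1 kcal/mol; in 49 of the 60 ranked pairs the lower member stays the same; single reaction energies are shifted at least twice as much, 0.8 kcal/mol against 0.4 kcal/mol in the median; the counts compare one setting with the other and give no verdict on the harmonic treatment.

Held against that rule, this pair's difference changes by 0.9 kcal/mol, within the rule's 1.1 kcal/mol; the 2-pyridyl member stays the lower member, in electronic energy and in free energy.

How often such an estimate holds was counted on some computed cases of the class; for further cases it may hold less often.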